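Notes to self on this step: `CN(C)[C:4](=[S:1])[O:9][CH2:3]/[CH:7]=[CH:8]/CC#N>>CN(C)[C:4]([S:1][C@H:8](CC#N)[CH:7]=[CH2:3])=[O:9]`. On the left, C4 carries the dimethylamino group and is joined to S1 by a double bond and to O9 by a single bond. O9 sits on the methylene carbon C3, C3 sits on C7, and C7 is double-bonded to C8. C8 carries one hydrogen and a methylene arm that ends in the cyano group, while C3 has only its two hydrogens beside O9 and C7. So S1 has to reach the substituted end of the alkene.

The step drawn here, read from left to right, is a [3,3] rearrangement of an O-allylic thiono compound to the S-allylic thiolo compound, drawn as one step.

Comparing the two sides: S1-C8 forms and O9-C3 breaks. C4-O9 rises to a double bond and S1-C4 drops to a single bond. Along the carbon chain, C3-C7 rises to a double bond and C7-C8 drops to a single bond.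

Open questions. How long are S1-C8 and O9-C3 at the saddle point? How far has each come? Where does the saddle point lie between the two ends? How high is it, and where does the step end?

In the optimised saddle point the reacting atoms form a ring of six atoms, a chair. That structure has S1-C8 at 2.56 Å and O9-C3 at 1.89 Å at the transition state. For reference, the path starts with O9-C3 at 1.44 Å at the reactant end of the path and finishes with S1-C8 at 1.85 Å at the product end of the path.

Now for progress. Bond orders are Wiberg bond orders in the IAO basis and charges are IAO charges, at B3LYP-D3(BJ)/def2-SVP. S1-C8 has covered 32% of the way to its product bond order at the transition state, and O9-C3 has covered 53% of the way to its product bond order. At the transition state, S1-C8 is less advanced than O9-C3. The two forming and breaking bonds have made 42% of their change in bond order on average at the transition state, and the calculation gives a synchronicity of 0.76 at the transition state.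

What about the other bonds of the ring? The saddle point has a bond order of 1.34 for C4-O9 at the transition state and a bond order of 1.25 for S1-C4. Along the carbon chain it has a bond order of 1.36 for C3-C7 and a bond order of 1.53 for C7-C8.

What happens to the charge on the two atoms bonded to C4? For sulfur, the path runs from S1 with a charge of -0.31 e at the reactant end of the path to S1 with a charge of -0.25 e at the transition state. For oxygen, it runs from O9 with a charge of -0.33 e at the reactant end of the path to O9 with a charge of -0.43 e at the transition state.

On position and shape of the path: the transition state is central, and the path runs in one stage.

Next, the height. Unless something else is named, an energy here is an electronic energy at ωB97X-D/def2-TZVP on geometries from B3LYP-D3(BJ)/def2-SVP in the gas phase and a barrier is counted from the reactant at its lowest located minimum. The calculation gives a barrier of 33.4 kcal/mol in electronic energy above the reactant at its lowest located minimum at ωB97X-D/def2-TZVP//B3LYP-D3(BJ)/def2-SVP in the gas phase.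

The step closes with a -10.8 kcal/mol reaction energy in electronic energy between the reactant and the product, each at its lowest located minimum at ωB97X-D/def2-TZVP//B3LYP-D3(BJ)/def2-SVP in the gas phase.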